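What sits on the reacting atoms as drawn? In the sulfide `C=C[S:1]C`, S1 carries two carbon groups, a vinyl group and a methyl group, and no oxygen. In the peracid `C[C:9](=[O:5])[O:4][OH:7]`, C9 bears a methyl group and a double bond to O5. Its single bond runs to O4, which is joined to O7 in the peroxide link, and O7 is the terminal oxygen, capped by H7.

The reaction as drawn is `C=C[S:1]C.C[C:9](=[O:5])[O:4][OH:7]>>C=C[S@:1](C)=[O:7].C[C:9]([OH:5])=[O:4]`. As drawn, from left to right, this step is an oxidation of a sulfide or thiophene at sulfur by a peracid.

How many bonds change? Read from the labels on both sides of the arrow, two bonds must form and two must break, and a further two change their order.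

Which oxygen does sulfur take? The label on the oxygen at sulfur in the product is O7, the terminal peroxide oxygen. S1-O7 forms and O7-O4 breaks.

Where does the hydrogen go? It stays in the peracid's own fragment, on a different oxygen. O7-H7 breaks and H7-O5 forms, which places H7 on the atom that was the carbonyl oxygen.

What happens at C9? This carbon keeps its methyl group and both its oxygens, and the two oxygens exchange roles. O4-C9 rises to a double bond, and C9-O5 drops to a single bond.

What is new in the products? The sulfoxide `C=C[S@:1](C)=[O:7]` has a new double bond from S1 to O7 and is drawn with a stated configuration at S1. The carboxylic acid `C[C:9](=[O:4])[OH:5]` has its new H7-O5 bond. The vinyl group stands unchanged.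

Counted from the separated molecules: electronic energies, gas phase, geometries from B3LYP-D3(BJ)/def2-SVP throughout. At B3LYP-D3(BJ)/def2-SVP this step's barrier is 9.2 kcal/mol, at ωB97M-V/def2-TZVP 18.5 kcal/mol: a move by +9.3 kcal/mol. That move has a median of +10.6 kcal/mol in its class (68 steps computed alike) and runs from +9.8 kcal/mol to +12.3 kcal/mol in eight of ten: this step lies under the lower end of that span. For a next step of this class computed alike: add the class's median to the barrier at B3LYP-D3(BJ)/def2-SVP and allow for 1.7 kcal/mol: in eight of ten or more of these steps the sum lay that near the barrier at ωB97M-V/def2-TZVP. This step's own sum, 19.8 kcal/mol, misses its barrier at ωB97M-V/def2-TZVP by 1.3 kcal/mol: within the allowance; that allowance is the span's longer side: a step can lie beyond the nearer end of the span and within the allowance; without the median added the miss is 9.3 kcal/mol; this step is one of the 68 steps counted.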